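Which end of the triple bond goes to the carbonyl carbon?

I start with the structures. One partner is `O=[C:1]=[C:4](F)F`. C1 is the carbonyl carbon: it carries the oxygen and is double-bonded to C4. C4 carries the two fluorines. The other partner is `CC[C:5]#[C:2]C[Si](C)(C)C`. Its triple bond joins C5 and C2. C5 carries the ethyl group. C2 carries a methylene, and the methylene carries the trimethylsilyl group. I call that arm the heavier group and the ethyl the lighter group. The silicon stands one carbon away from the triple bond.

Two bonds form on each path, and there are two ways to pair the atoms. I write out both.

The heavier-group carbon to carbonyl carbon path is `O=[C:1]=[C:4](F)F.CC[C:5]#[C:2]C[Si](C)(C)C>>CC[C:5]1=[C:2](C[Si](C)(C)C)[C:1](=O)[C:4]1(F)F`. C1-C2 forms. C4-C5 forms and closes the ring. The product is `CCC1=C(C[Si](C)(C)C)C(=O)C1(F)F`, with the ketone carbon next to the carbon that bears the silicon arm.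

The lighter-group carbon to carbonyl carbon path is `O=[C:1]=[C:4](F)F.CC[C:5]#[C:2]C[Si](C)(C)C>>CC[C:5]1=[C:2](C[Si](C)(C)C)[C:4](F)(F)[C:1]1=O`. C1-C5 forms. C4-C2 forms and closes the ring. The product is `CCC1=C(C[Si](C)(C)C)C(F)(F)C1=O`, with the ketone carbon next to the carbon that bears the ethyl group.

Each product drawing holds a ring of four carbons. On both paths C4-C1 drops to a single bond, and the triple bond between C2 and C5 drops to a double bond. The fork is now clear. The atoms are the same and only the pairing differs.

Three questions stay open. How far have the new bonds come at each transition state? What barrier does each path have? What separates the two transition states?

I follow the heavier-group carbon to carbonyl carbon path up to its saddle point. The optimised structure has 2.73 Å for C4-C5 and 1.92 Å for C1-C2 at the transition state of the heavier-group carbon to carbonyl carbon path. Distances alone do not give progress, and I want a measure for that. By bond order is meant the Wiberg bond order in the IAO basis, at B3LYP-D3(BJ)/def2-SVP. Now the progress of this pair: the two forming bonds have made 21% of their change in bond order on average at the transition state of the heavier-group carbon to carbonyl carbon path.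

I commit to that and turn to the other pairing. In the calculation, the saddle point of this path has 2.80 Å for C4-C2 and 2.08 Å for C1-C5 at the transition state of the lighter-group carbon to carbonyl carbon path. The same measure applies here: the two forming bonds have made 14% of their change in bond order on average.

Now the heights. Both paths start from the same two molecules, and that gives me one common zero. Unless something else is named, an energy here is an electronic energy at ωB97M-V/def2-TZVP on geometries from B3LYP-D3(BJ)/def2-SVP in the gas phase and a barrier is counted from the separated molecules. I set the two paths next to each other, and going from the heavier-group carbon to carbonyl carbon path to the lighter-group carbon to carbonyl carbon path lowers the barrier in electronic energy above the separated molecules at ωB97M-V/def2-TZVP//B3LYP-D3(BJ)/def2-SVP in the gas phase by 1.8 kcal/mol, from 1.0 kcal/mol to -0.8 kcal/mol.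

That gap brings me to the verdict: the lighter-group carbon to carbonyl carbon path is favoured over the heavier-group carbon to carbonyl carbon path, of the paths computed.

What sets the two transition states apart? I take this one question at a time. Where do they stand along their paths? The transition state is early in both paths.

Which new bond has come further on the path to the heavier-group carbon? At the transition state of the heavier-group carbon to carbonyl carbon path, C1-C2 is further along than C4-C5.

And on the other path, with its own pair of bonds? At the transition state of the lighter-group carbon to carbonyl carbon path, C1-C5 is further along than C4-C2.

How evenly do the two new bonds develop on each path? The synchronicity at the transition state of the heavier-group carbon to carbonyl carbon path, 0.35, is larger than that at the transition state of the lighter-group carbon to carbonyl carbon path, 0.28.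

Do the two four-membered products differ in energy? The reaction energy in electronic energy between the separate, relaxed molecules of the two sides at ωB97M-V/def2-TZVP//B3LYP-D3(BJ)/def2-SVP in the gas phase on the heavier-group carbon to carbonyl carbon path, -76.8 kcal/mol, and that on the lighter-group carbon to carbonyl carbon path, -77.5 kcal/mol, are about the same.

I end on the two paths again, this time with the energies from the geometry step: the barrier in electronic energy above the separated molecules at B3LYP-D3(BJ)/def2-SVP in the gas phase on the lighter-group carbon to carbonyl carbon path, -5.8 kcal/mol, is lower than that on the heavier-group carbon to carbonyl carbon path, -4.4 kcal/mol.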